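Bonds to be made and broken here, atoms labelled: `CC[C:9]([N-:3][N+:4]#[C:5]C)=[O:2]>>CC[c:9]1[n:3][n:4][c:5](C)[o:2]1`. The step drawn here, read from left to right, is a ring closure of an N-acyl nitrile imine to a 1,3,4-oxadiazole. C5-O2 is the one new bond, tying the carbonyl oxygen O2 to the nitrile carbon C5. No bond is gone outright; everything else is a change of multiplicity in the drawing, with the ring written as alternating double and single bonds. C9-O2 drops to a single bond, N3-C9 rises to a double bond, and C5-N4 goes from triple to double. On the left stands an open chain: C9 carries an ethyl group and is double-bonded to O2, N3 hangs on C9 with the formal minus charge, N4 carries the formal plus charge, and C5 bears a methyl group. On the right stands a neutral five-membered ring with one oxygen and two adjacent nitrogens. The geometries come from B3LYP-D3(BJ)/def2-SVP and stay the same at both levels; the energies are electronic, in the gas phase; a reaction energy is the difference between the reactant and the product, each at its lowest located minimum. From B3LYP-D3(BJ)/def2-SVP to ωB97M-V/def2-TZVP this step's reaction energy goes from -32.1 kcal/mol to -40.9 kcal/mol, a shift of -8.8 kcal/mol. Over 134 counted steps of this class, the shift has a median of -8.9 kcal/mol, eight of ten from -9.7 kcal/mol to -8.1 kcal/mol; this step is among those counted and lies inside that span. For a further step in this class, take 8.9 kcal/mol off its reaction energy at B3LYP-D3(BJ)/def2-SVP to estimate the one at ωB97M-V/def2-TZVP; 0.8 kcal/mol is the margin (how far that span reaches from its median); the margin is on the shift between the two levels alone, not on how accurate either level is. Worked on this step, -32.1 kcal/mol less 8.9 kcal/mol makes -41.0 kcal/mol; the value computed at ωB97M-V/def2-TZVP is -40.9 kcal/mol, a gap of 0.1 kcal/mol, inside the margin.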